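How high is the barrier for `COC(=O)[C:6]1=[C:2](c2ccco2)[CH2:9][N:5]=[N:8][CH2:3]1>>COC(=O)[C:6]([C:2](c1ccco1)=[CH2:9])=[CH2:3].[N:5]#[N:8]`, and how much does that number depend on the level of theory used to work it out?

Two bonds have to break, C9-N5 and C3-N8. The other changes are changes of bond order. C9-C2 rises to a double bond, C6-C3 rises to a double bond, and C2-C6 drops to a single bond. N8-N5, drawn as a double bond in the ring, ends as the triple bond of the departing nitrogen molecule. Now look at where these atoms sit. The ring of the reactant has six atoms, running C6, C2, C9, N5, N8 and C3. C6 bears the ester group and C2 bears the furan ring. In the product, C9 and C3 are the two methylene ends of the diene.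

As drawn, from left to right, this step is a retro-Diels-Alder loss of dinitrogen from a 3,6-dihydropyridazine to a diene.

The saddle point of this step and the minima on both sides were optimised at B3LYP-D3(BJ)/def2-SVP, and every other level named below is a single point on those geometries. That leaves plain questions to ask. How high is the barrier at the level of the geometry? What does each of the other levels give for this one saddle point? What reaction energy does each level give? And by how much does each barrier differ from the one at the geometry's own level?

One convention comes before any energy: unless something else is named, an energy here is an electronic energy at B3LYP-D3(BJ)/def2-SVP in the gas phase, and a barrier is counted from the reactant at its lowest located minimum.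

The calculation starts us off with a barrier in electronic energy above the reactant at its lowest located minimum at B3LYP-D3(BJ)/def2-SVP in the gas phase that comes to 11.0 kcal/mol. Now take the other levels in turn. Next comes a barrier in electronic energy above the reactant at its lowest located minimum at M06-2X/6-31G(d)//B3LYP-D3(BJ)/def2-SVP in the gas phase that comes to 12.8 kcal/mol. The following two levels share a functional and differ in basis set. One of them yields a barrier in electronic energy above the reactant at its lowest located minimum at PBE0-D3(BJ)/def2-SVP//B3LYP-D3(BJ)/def2-SVP in the gas phase that comes to 15.3 kcal/mol. The other yields a barrier in electronic energy above the reactant at its lowest located minimum at PBE0-D3(BJ)/def2-TZVP//B3LYP-D3(BJ)/def2-SVP in the gas phase that comes to 13.1 kcal/mol. The row closes with a barrier in electronic energy above the reactant at its lowest located minimum at ωB97X-D/def2-TZVP//B3LYP-D3(BJ)/def2-SVP in the gas phase that comes to 13.3 kcal/mol.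

Now the reaction energies, in the same order of levels. The step starts from one ring molecule and ends in two molecules, the diene `C=C(C(=C)c1ccco1)C(=O)OC` and `N#N`. The calculation opens here with a -27.9 kcal/mol reaction energy in electronic energy between the separate, relaxed molecules of the two sides at B3LYP-D3(BJ)/def2-SVP in the gas phase. Beside it stands a -29.5 kcal/mol reaction energy in electronic energy between the separate, relaxed molecules of the two sides at M06-2X/6-31G(d)//B3LYP-D3(BJ)/def2-SVP in the gas phase. The pair of levels that shares a functional begins with a -19.9 kcal/mol reaction energy in electronic energy between the separate, relaxed molecules of the two sides at PBE0-D3(BJ)/def2-SVP//B3LYP-D3(BJ)/def2-SVP in the gas phase. Its second member brings a -24.7 kcal/mol reaction energy in electronic energy between the separate, relaxed molecules of the two sides at PBE0-D3(BJ)/def2-TZVP//B3LYP-D3(BJ)/def2-SVP in the gas phase. Closing this row is a -33.8 kcal/mol reaction energy in electronic energy between the separate, relaxed molecules of the two sides at ωB97X-D/def2-TZVP//B3LYP-D3(BJ)/def2-SVP in the gas phase.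

That leaves the shifts of the barrier against the geometry's own level, taken in the same order. Beginning at the top of the row, in electronic energy in the gas phase, the change from B3LYP-D3(BJ)/def2-SVP to M06-2X/6-31G(d)//B3LYP-D3(BJ)/def2-SVP raises the barrier, counted from the reactant at its lowest located minimum, by 1.8 kcal/mol. Second, in electronic energy in the gas phase, the change from B3LYP-D3(BJ)/def2-SVP to PBE0-D3(BJ)/def2-SVP//B3LYP-D3(BJ)/def2-SVP raises the barrier, counted from the reactant at its lowest located minimum, by 4.3 kcal/mol. Third, in electronic energy in the gas phase, the change from B3LYP-D3(BJ)/def2-SVP to PBE0-D3(BJ)/def2-TZVP//B3LYP-D3(BJ)/def2-SVP raises the barrier, counted from the reactant at its lowest located minimum, by 2.0 kcal/mol. Finally, in electronic energy in the gas phase, the change from B3LYP-D3(BJ)/def2-SVP to ωB97X-D/def2-TZVP//B3LYP-D3(BJ)/def2-SVP raises the barrier, counted from the reactant at its lowest located minimum, by 2.3 kcal/mol.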